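Look at what you have in front of you: `Clc1ccc(-[c:4]2nc[cH:5][n:6][n:2]2)cc1.CCO[C:8]#[CH:3]>>CCO[c:8]1[cH:5]cn[c:4](-c2ccc(Cl)cc2)[cH:3]1.[N:6]#[N:2]`. Which groups sit on the reacting atoms? On the left, C4 of the triazine carries a para-chlorophenyl group, C5 carries a hydrogen, and N2 and N6 are neighbours in the ring with no substituent. In the alkyne, C8 carries an ethoxy group through its oxygen, and C3 is the terminal carbon with its hydrogen. The step drawn here, read from left to right, is a Diels-Alder reaction of a triazine or pyridazine with an alkyne in which dinitrogen leaves in the same kinetic step. From the saddle point the path followed at this level leads down to the aromatic ring and dinitrogen and passes the bicyclic adduct's geometry without stopping at a minimum.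

What are the two reactants, then? The first is a six-membered ring of three nitrogen and three carbon atoms, and the second is ethoxyacetylene. Start at C4 and you meet an unlabelled nitrogen, then an unlabelled carbon, then C5, N6 and N2, and N2 is bonded back to C4. What stands on the right? A pyridine and dinitrogen. Which bonds are new? C4-C3 forms and C5-C8 forms, and both join a carbon of the triazine to a carbon of the alkyne. Which bonds are gone? C4-N2 breaks and N6-C5 breaks, and N2 and N6 leave the ring as the dinitrogen molecule. And the triple bond of the alkyne? C3-C8, drawn triple on the left, is a ring bond of the pyridine, and N2-N6 is the triple bond of dinitrogen. Where do the groups stand on the new ring? C8, with its ethoxy group, lies across the ring from the nitrogen, and C4, with its chlorophenyl group, is bonded to that nitrogen.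

Both levels are run on one set of geometries, from B3LYP-D3(BJ)/def2-SVP; the energies are electronic, in the gas phase; a reaction energy is the difference between the separate, relaxed molecules of the two sides. From B3LYP/def2-SVP to B3LYP-D3(BJ)/def2-SVP this step's reaction energy goes from -102.9 kcal/mol to -106.2 kcal/mol, a shift of -3.3 kcal/mol. Over 296 counted steps of this class, the shift has its median at -4.1 kcal/mol; -5.8 kcal/mol to -3.1 kcal/mol holds eight of ten; not among those counted, this step lies inside that span. As to a further step of the class, take 4.1 kcal/mol off its reaction energy at B3LYP/def2-SVP to estimate the one at B3LYP-D3(BJ)/def2-SVP, give or take 1.7 kcal/mol, that span's farthest reach from its median; the margin is on the shift between the two levels alone, not on how accurate either level is. On this step: -102.9 kcal/mol less 4.1 kcal/mol gives -107.0 kcal/mol, where B3LYP-D3(BJ)/def2-SVP gives -106.2 kcal/mol; the difference, 0.8 kcal/mol, is inside the margin; without the median shift the two values lie 3.3 kcal/mol apart.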